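Start with what sits on the reacting atoms as drawn: `CC(C)(C)[C@@H:7]1[O:1][C:2](=O)[C:5]1(C)C>>CC(C)(C)[CH:7]=[O:1].C[C:5](C)=[C:2]=O`. C7 carries a tert-butyl group and one hydrogen, and it is the one stereocentre drawn in the reactant. The carbon next to C7 in that tert-butyl group is quaternary, with three methyl groups on it. C5 carries two methyl groups and has no hydrogen. C2 carries the exocyclic carbonyl oxygen, and that is its one substituent outside the ring. O1 is the ring oxygen, bonded to C7 and to C2.

The step drawn here, read from left to right, is a [2+2] cycloreversion of a beta-lactone to a ketene and a carbonyl compound.

Now the account, walking through the atoms. The reactant `CC(C)(C)[C@@H:7]1[O:1][C:2](=O)[C:5]1(C)C` holds a four-membered ring. Going round it, C7 is bonded to O1, O1 to C2, C2 to C5, and C5 back to C7. C2 is a carbonyl carbon bonded to the ring oxygen, so an ester linkage lies inside the ring. All four ring bonds are involved in this step, in two different ways. Two bonds break, C5-C7 and O1-C2, and they lie on opposite sides of the ring and share no atom. The two remaining ring bonds stay in place and change their order: C5-C2 rises to a double bond, and C7-O1 rises to a double bond. One molecule goes in and two come out.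

The piece holding C5 and C2 is dimethylketene, `C[C:5](C)=[C:2]=O`. In it, C2 has two double bonds, one to C5 and one to its carbonyl oxygen, and C5 has its two methyl groups. The piece holding C7 and O1 is the aldehyde `CC(C)(C)[CH:7]=[O:1]`. In it, C7 is a double-bonded carbon with three neighbours: O1, the hydrogen and the tert-butyl group. The stereo mark drawn on C7 has no counterpart in this aldehyde. Every substituent stays on the atom that bore it in the reactant: C7 keeps its tert-butyl group and its hydrogen, now the aldehyde hydrogen, and C5 keeps both methyl groups.

At B3LYP-D3(BJ)/def2-SVP in the gas phase: electronic energies, counted from the minimum at the reactant end of the path; a bond's progress is the share made of its change in Wiberg bond order between the path's two ends. The step has a barrier of 55.2 kcal/mol and a reaction energy of +25.0 kcal/mol. The saddle point in numbers: C5-C7 2.25 Å (bond order 0.31) and O1-C2 1.90 Å (bond order 0.34). At the saddle point the two breaking bonds have come 68% of their way on the mean; its class, 143 steps computed alike, has a median of 62%, with eight of ten from 55% to 68%: this step lies at the upper edge of that span. Halved at the median of their reaction energies, +25.4 kcal/mol, these steps show a median of 57% at the saddle points of the less uphill half and of 65% in the other half: in this class the bonds have come less far at the saddle points of the less uphill steps; this step is of the less uphill half. Beside two other classes computed alike, from the most downhill on, each with its median reaction energy and the median of how far the bonds have come at its saddle points: 158 steps of the kind a 1,3-dipolar cycloaddition of an azimine to an alkyne: -51.5 kcal/mol, 30%; 120 steps of the kind a propargyl Claisen-type [3,3]-sigmatropic rearrangement to an allene: -24.9 kcal/mol, 38%; this step's own class, 143 steps: +25.4 kcal/mol, 62%.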